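Start with what sits where in `C[C@@H:1]1[C:6]([Si](C)(C)C)=[CH:7][CH2:8][S:2]1(=O)=O`. The drawn ring has five members, one of them sulfur. S2 carries two oxygens and stands between C1 and C8. C1 carries a methyl group and one hydrogen, and C8 carries two hydrogens. Next to C1 stands C6, which bears the trimethylsilyl group, and C6 shares the ring's double bond with C7. The other starting structure, `C[C@H:1]1[C:6]([Si](C)(C)C)=[CH:7][CH2:8][S:2]1(=O)=O`, has the same connections and the opposite configuration at C1. The two are mirror images, and either enantiomer can take either of the paths that follow.

What has to be known first is which bonds change. The first path is `C[Si](C)(C)[C:6]1=[CH:7][CH2:8][S:2](=O)(=O)[C@@H:1]1C>>C[Si](C)(C)/[C:6](=[CH:1]/C)[CH:7]=[CH2:8].O=[S:2]=O`, and the second is `C[Si](C)(C)[C:6]1=[CH:7][CH2:8][S:2](=O)(=O)[C@H:1]1C>>C[Si](C)(C)/[C:6](=[CH:1]\C)[CH:7]=[CH2:8].O=[S:2]=O`. On each of them C1-S2 breaks, C8-S2 breaks and sulfur dioxide leaves as `O=S=O`. C1-C6 rises to a double bond, C7-C8 rises to a double bond and C6-C7 drops to a single bond. The list of bonds is the same for both, so a list of bonds cannot tell the two apart. The name has to do that: the E-alkene path ends in `C=C/C(=C\C)[Si](C)(C)C`, and the Z-alkene path ends in `C=C/C(=C/C)[Si](C)(C)C`.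

What should tell them apart, judging from the structures alone? The forecaster reasoned that the methyl on C1 would turn inward on the E-alkene path and meet a hydrogen on C8. It reasoned that the methyl would turn outward on the Z-alkene path and press against the trimethylsilyl group on C6. The forecaster thought that this pressure would grow as the ring flattened. The forecaster expected that the E-alkene path would have the lower barrier, and it thought that the inward path's own smaller penalty would keep the gap in bounds.

On energies, what follows is electronic energy at ωB97M-V/def2-TZVP on geometries from B3LYP-D3(BJ)/def2-SVP in the gas phase wherever nothing else is named, with each barrier counted from the reactant at its lowest located minimum. As to the order of the two paths, the blind forecast that the E-alkene path would have the lower barrier does not hold: the barrier in electronic energy above the reactant at its lowest located minimum at ωB97M-V/def2-TZVP//B3LYP-D3(BJ)/def2-SVP in the gas phase on the Z-alkene path, 34.3 kcal/mol, is lower than that on the E-alkene path, 37.9 kcal/mol. The blind forecast of 2.0 kcal/mol for the gap by which the E-alkene path would lie below the other, both barriers taken in electronic energy above the reactant at its lowest located minimum at ωB97M-V/def2-TZVP//B3LYP-D3(BJ)/def2-SVP in the gas phase, came out 5.6 kcal/mol too large.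

A sceptic next wants the separation stated on its own, from the calculation's two barriers. The barrier in electronic energy above the reactant at its lowest located minimum at ωB97M-V/def2-TZVP//B3LYP-D3(BJ)/def2-SVP in the gas phase of the Z-alkene path lies 3.6 kcal/mol below that of the E-alkene path. The Z-alkene path is favoured over the E-alkene path, of the paths computed.

What do those barriers stand on? Two saddle points, and the next question is how the two sulfur bonds look at each of them. The bond orders are of Wiberg's kind, in the IAO basis, at B3LYP-D3(BJ)/def2-SVP. For the E-alkene path the optimised structure has lengths of 2.28 Å for C1-S2 and 2.42 Å for C8-S2 at the E-alkene transition state. For the Z-alkene path the optimised structure shows lengths of 2.23 Å for C1-S2 and 2.41 Å for C8-S2 at the Z-alkene transition state. Which distance parts the two saddle points? Set side by side, C1-S2 at the Z-alkene transition state, 2.23 Å, is shorter than that bond at the E-alkene transition state, 2.28 Å. What of the other measures at these two points? The two paths are about the same in the C8-S2 distance, the share of its change in bond order that C1-S2 has made and the share of its change in bond order that C8-S2 has made, all at the transition state. And where along the way from reactant to products do the saddle points stand? The transition state is central in both paths.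

Two checks remain. What do the far ends of the paths look like, with the alkene and sulfur dioxide apart from each other? The reaction energy in electronic energy between the separate, relaxed molecules of the two sides at ωB97M-V/def2-TZVP//B3LYP-D3(BJ)/def2-SVP in the gas phase on the Z-alkene path, 23.0 kcal/mol, is higher than that on the E-alkene path, 21.9 kcal/mol. Does a second method give a pair of barriers to set beside the first? The barrier in electronic energy above the reactant at its lowest located minimum at B3LYP-D3(BJ)/def2-SVP in the gas phase on the Z-alkene path, 19.9 kcal/mol, is lower than that on the E-alkene path, 22.4 kcal/mol.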